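`CC(=O)[N-:9][N+:5](C)=[CH2:7].O=[N+]([O-])[CH:4]=[CH2:2]`

How do I read this step: which bonds have to be made and broken, and what barrier does it have?

Two bonds have to be made, C7-C4 and N9-C2, and the reaction as drawn shows where they go: `CC(=O)[N-:9][N+:5](C)=[CH2:7].O=[N+]([O-])[CH:4]=[CH2:2]>>CC(=O)[N:9]1[N:5](C)[CH2:7][C@H:4]([N+](=O)[O-])[CH2:2]1`. The step drawn here, read from left to right, is a 1,3-dipolar cycloaddition of an azomethine imine to an alkene. As for breaking, every atom keeps its neighbours: C7-N5 and C4-C2 each drop to a single bond.

Take the azomethine imine, `CC(=O)[N-:9][N+:5](C)=[CH2:7]`, atom by atom. C7 is a methylene end, doubly bonded to N5. N5 carries a methyl group and the formal positive charge, and it is singly bonded to N9. N9 carries the formal negative charge and an acetyl group. The three reacting atoms of this molecule run C7, N5, N9, with C7 and N9 as the two ends that take up new bonds.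

The alkene, `O=[N+]([O-])[CH:4]=[CH2:2]`, offers two carbons, C4 and C2, doubly bonded to each other. C2 is a methylene end. C4 bears one hydrogen and the nitro group, whose nitrogen and oxygen atoms carry formal charges of their own.

Now match the ends. C7 meets C4, the carbon with the nitro group. N9 meets C2, the methylene end.

The product, `CC(=O)[N:9]1[N:5](C)[CH2:7][C@H:4]([N+](=O)[O-])[CH2:2]1`, has a new five-membered ring of N9, N5, C7, C4 and C2. The formal charges on N5 and N9 are gone: N5 is a neutral ring nitrogen bearing its methyl group, N9 a neutral ring nitrogen bearing its acetyl group, and C4 is a stereocentre bearing the nitro group and one hydrogen.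

Geometries from B3LYP-D3(BJ)/def2-SVP; on them electronic energies in the gas phase, barriers from the complex of the two partners. This step's numbers are for its exo transition state, which lies above the endo one. From the separated molecules this step's barrier at B3LYP-D3(BJ)/def2-SVP reads -1.3 kcal/mol: the minus sign means that the saddle point lies below them; they first bind to a complex 4.1 kcal/mol below them, and from that complex the barriers here are counted. One caution: in a basis of this size each partner borrows the other's basis functions once the two are close, which lowers the complex and the transition state by a few kcal/mol against the separated molecules (basis-set superposition). 2.8 kcal/mol at B3LYP-D3(BJ)/def2-SVP, 5.6 kcal/mol at ωB97M-V/def2-TZVP: this step's barrier moves by +2.8 kcal/mol between the two. Its class, 133 steps computed alike, has a median of +3.7 kcal/mol for that change, with eight of ten from +2.5 kcal/mol to +4.4 kcal/mol: this step lies inside that span. A next step of this class computed alike: its barrier at B3LYP-D3(BJ)/def2-SVP plus the class's median, give or take 1.2 kcal/mol, is what to expect at ωB97M-V/def2-TZVP: it held in eight of ten or more of these steps. For this step the sum is 6.5 kcal/mol and the barrier at ωB97M-V/def2-TZVP 5.6 kcal/mol: 0.9 kcal/mol apart, within the allowance; with nothing added the two barriers lie 2.8 kcal/mol apart; this step is itself among the 133 steps counted.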